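In `COC(=O)[C@@:2]12[C@H](CO)[C@@H](C)[C@@H:1]([CH:9]=[CH:3]1)[O:6][C:8]2=O>>COC(=O)[C:2]1=[CH:3][CH:9]=[CH:1][C@H](C)[C@H]1CO.O=[C:8]=[O:6]`, the bonds to be broken are C2-C8 and C1-O6, and the bonds to be made arise between atoms already joined in the reactant. The step drawn here, read from left to right, is a retro-Diels-Alder loss of carbon dioxide from the bicyclic adduct of a 2-pyrone and an alkene.

The reactant, `COC(=O)[C@@:2]12[CH:3]=[CH:9][C@@H:1]([O:6][C:8]1=O)[C@H](C)[C@H]2CO`, is a bridged lactone. C1 and C2 are its two bridgehead carbons, and three bridges of two atoms each link them, so any two bridges and the bridgeheads make a six-membered ring. The first bridge is the carbon-carbon double bond between C3 and C9, with C3 bonded to C2 and C9 bonded to C1. The second bridge is the lactone unit, with O6 bonded to C1 and the carbonyl carbon C8 bonded to C2. The third bridge consists of two saturated carbons. The one bonded to C2 bears a hydroxymethyl group, and the one bonded to C1 bears a methyl group.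

The reacting atoms differ in what they carry. C2 is a quaternary carbon: beyond C3, C8 and the neighbouring carbon of the third bridge, it bears a methyl ester group. C1 bears one hydrogen, and C3 and C9 bear one hydrogen each. C8 carries its own carbonyl oxygen as well as O6.

Cleavage of the two bonds releases C8 with both of its oxygens as carbon dioxide, `O=[C:8]=[O:6]`, in which O6-C8 rises to a double bond. In the ring left behind, C2-C3 rises to a double bond, C9-C1 rises to a double bond and C3-C9 drops to a single bond. The product `COC(=O)[C:2]1=[CH:3][CH:9]=[CH:1][C@H](C)[C@H]1CO` is therefore a six-membered ring with two conjugated double bonds. The ester group stays on C2, now a carbon of one of those double bonds, and the hydroxymethyl and methyl groups stay on the two saturated ring carbons.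

At the saddle point the non-reacting carbonyl group on C2 is s-trans: its oxygen lies on the side of its bond to C2 away from the forming double bond C2-C3. The question for this case is where along its path the saddle point lies, and where that position stands among steps of the same class.

At B3LYP-D3(BJ)/def2-SVP in the gas phase: electronic energies, counted from the minimum at the reactant end of the path; a bond's progress is the share made of its change in Wiberg bond order between the path's two ends. The barrier comes to 29.2 kcal/mol, the reaction energy to -13.1 kcal/mol. The saddle point in numbers: C2-C8 1.91 Å (bond order 0.50) and C1-O6 2.07 Å (bond order 0.31). 55%: so far, on the mean, the two breaking bonds have come at the saddle point; over 246 steps of the class, computed alike, the median is 54%, and the middle eight tenths run from 53% to 55%: this step lies at the upper edge of that span, within a point of its end. Of these steps the half with a reaction energy of -9.5 kcal/mol or under has its saddle points at a median of 54%, the other half at 54%: within a point of each other: in this class the two halves do not part; this step is of the more downhill half. Taken class by class, 167 classes computed alike: the classes' saddle points lie at a median of 26% in the third with the most downhill median reaction energies (-107.9 kcal/mol to -35.0 kcal/mol), 39% in the middle third, 51% in the third at the uphill end (-7.8 kcal/mol to +38.4 kcal/mol); this step's class, at -9.5 kcal/mol, belongs to the middle third; for related steps textbooks know this direction, the more downhill the earlier the saddle point, as the Hammond postulate. Over the steps of this step's class the bond in C2-C8's place is the further along at the saddle point in 0 of every 100, the one in C1-O6's place in 100; in 0 the two are level or no call can be made; in this step C1-O6 is the further along. Eight of ten or more of the steps of this step's class keep within one point of its median; allow for as much on a next step of the class.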